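The reaction as drawn is `C[C:2](=[O:9])[C:6](C)(C)[O:3]O>>C[C@:2]1([O:3]O)[O:9][C:6]1(C)C`, and on its left side C2 bears a methyl group and the doubly bonded O9, while the neighbouring C6 bears two methyl groups and the hydroperoxy group, attached through O3. What changes in this step is this: two carbon-oxygen bonds form, a carbon-oxygen bond breaks and a carbon-oxygen double bond becomes a single bond; the class of this step holds steps that start from one molecule, taken from two public data sets and computed anew, that share one pattern of such changes with it. Of a structure only the changing bonds, and which of them have an atom in common, decide on membership; 10 non-hydrogen atoms is the largest member's size. The reactant is an open-chain ketone whose carbonyl carbon C2 is joined directly to C6, a carbon that carries no hydrogen. O3 is the inner oxygen of the hydroperoxy group; the hydrogen of that group stands on the outer oxygen. At C6, C6-O3 breaks and the new bond C6-O9 forms, which gives C6 a different oxygen partner. At C2, C2-O3 forms and C2-O9 drops to a single bond, so that O9 has C2 and C6 as its two neighbours. At the saddle point the reacting atoms make up a ring of four atoms: C2, O3, C6 and O9. What is new in the product is a three-membered ring of C2, O9 and C6, an epoxide in which C2 now bears the hydroperoxy group through O3 and its methyl group. Bonded to four different groups, C2 is a stereocentre in the drawing. Both barriers count from the minimum at the reactant end of the path, at B3LYP-D3(BJ)/def2-SVP in the gas phase, with geometries and harmonic frequencies of that level; in this class one molecule passes through the saddle point. The zero-point energy is the vibrational energy left at absolute zero; the saddle point's share less the starting point's is added to the electronic barrier. A correction of -1.9 kcal/mol leads from this step's barrier of 57.9 kcal/mol in electronic energy to 56.0 kcal/mol with zero-point energy. Four in five of 65 counted steps of the class show a correction from -3.2 kcal/mol to -1.1 kcal/mol, median -1.8 kcal/mol; this step's correction lies inside that range. An estimate for a further step of the class: its electronic barrier with 1.8 kcal/mol taken off, give or take 1.4 kcal/mol; at least four counted steps in five bear that out. Here: 57.9 kcal/mol less 1.8 kcal/mol leaves 56.1 kcal/mol, against 56.0 kcal/mol computed: 0.1 kcal/mol apart, inside the margin.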